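Which new bond has come further when this step reaches its transition state? We start from the drawing: `C/[C:8](C(=O)C(F)(F)F)=[S+:2]\[O-:9].CS[CH:7]=[CH2:6]>>CS[C@H:7]1[C@@:8](C)(C(=O)C(F)(F)F)[S:2][O:9][CH2:6]1`. As drawn, from left to right, this step is a 1,3-dipolar cycloaddition of a sulfine (a thiocarbonyl oxide) to an alkene. This sulfine has two forms, and this step starts from the one with the larger group on carbon across from the oxygen; its barrier and reaction energy count from that form alone. To keep the atoms straight, partner A is `C/[C:8](=[S+:2]\[O-:9])C(=O)C(F)(F)F`, which bears S2, C8 and O9, and partner B is `[CH2:6]=[CH:7]SC`, which bears C6 and C7.

Let us read the structures slowly. In partner A, C8 carries a methyl group and a carbonyl group capped by a trifluoromethyl group, and S2 stands between C8 and O9. In partner B, C7 carries the methylthio group and C6 is a methylene end. Two bonds form, C8-C7 and O9-C6, and they close a five-membered ring of C7, C8, S2, O9 and C6. C8-S2 drops to a single bond, and C7-C6 drops to a single bond. That leaves us with open questions. Does the path stop at an intermediate on the way? Which partner gives electrons to the other? How high is the climb, and where does it end?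

We take the path itself: the path runs in one stage. The optimised structure at its top has lengths of 2.74 Å for C8-C7 and 1.81 Å for O9-C6 at the transition state. To say how far each bond has come, we fix our terms: by bond order is meant the Wiberg bond order in the IAO basis, by charge the IAO charge, at B3LYP-D3(BJ)/def2-SVP. The new bonds carry a bond order of 0.17 for C8-C7 at the transition state and a bond order of 0.54 for O9-C6. In the old framework we find a bond order of 1.17 for C8-S2, a bond order of 1.36 for C7-C6 and a bond order of 1.07 for S2-O9. C8-C7 has covered 17% of the way to its product bond order, and O9-C6 has covered 55% of the way to its product bond order. As for the sequence, along the path C8-C7 lags behind O9-C6. Placing the whole structure on the path, the two forming bonds have made 36% of their change in bond order on average at the transition state, and this is an early transition state.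

Now the electrons. Looking at the frontier orbitals of the two partners, the gap from the HOMO of partner A to the LUMO of partner B at B3LYP-D3(BJ)/def2-SVP, 7.7 eV, is larger than the gap from the HOMO of partner B to the LUMO of partner A at B3LYP-D3(BJ)/def2-SVP, 2.0 eV. As for the flow itself, partner B has given up 0.38 e of charge at the transition state. On the oxygen end of O9-C6 we read O9 with a charge of -0.73 e at the reactant end of the path, then O9 with a charge of -0.60 e at the transition state. On its carbon end we read C6 with a charge of -0.28 e at the reactant end of the path, then C6 with a charge of -0.15 e at the transition state.

That brings us to the height of the climb, and here unless the sentence names something else, read every energy as electronic energy at ωB97M-V/def2-TZVP on geometries from B3LYP-D3(BJ)/def2-SVP in the gas phase and every barrier as measured from the complex of the two partners. The calculation gives a barrier of 27.4 kcal/mol at ωB97M-V/def2-TZVP//B3LYP-D3(BJ)/def2-SVP in the gas phase, in electronic energy, above the complex of the two partners. And where does the step end? Next comes a -24.0 kcal/mol reaction energy at ωB97M-V/def2-TZVP//B3LYP-D3(BJ)/def2-SVP in the gas phase, in electronic energy, between the minima at the two ends of the path.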